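Reading the drawing first. In `CC(=O)[C:5]1=[CH:8][CH2:6]O[CH2:9]1` an acetyl group sits on C5, and C5 is tied to C8 by the ring double bond. The ring oxygen sits between C6 and C9, so each of those two saturated carbons has the oxygen as a neighbour. C9 is also bonded to C5, and C6 is also bonded to C8. The whole ring has five members, four carbons and one oxygen. H9 sits on C9 and H6 sits on C6, and these are the two hydrogens that go. Each of those carbons keeps its other hydrogen. The acetyl group itself stays off the list of changing bonds. The product is `CC(=O)c1ccoc1`, with `[H][H]` split off.

Bonds to track: H6-H9 forms, while H6-C6 breaks and C9-H9 breaks. In the ring, C6-C8 rises to a double bond, C5-C9 rises to a double bond, and C8-C5 drops to a single bond.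

What would one expect from the structures alone? The forecaster pictured one cyclic motion, with the ring double bond relocating as the two hydrogens left. It reasoned that the two hydrogens would approach each other as their bonds to carbon stretched. The forecaster pictured H6-H9 forming in the same motion. It argued that no intermediate could lie on the way, since partial transfer of one hydrogen would leave a radical or ion pair far above the saddle. A single stage through one transition state was expected. The forecaster thought the acetyl group might shift the saddle geometry a little but would leave the two cleavages coupled. The forecaster concluded that H6-C6 and C9-H9 would break essentially together. It reasoned that long stretches would be needed before H6-H9 gained strength, so the saddle should sit roughly midway. The forecaster expected the barrier to be tempered by the drive toward the furan ring, and it put a figure on that barrier.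

Now the path itself. What follows is electronic energy at B3LYP-D3(BJ)/def2-SVP in the gas phase wherever nothing else is named, with each barrier counted from the minimum at the reactant end of the path. The bond orders are of Wiberg's kind, in the IAO basis.

Look at the three bonds around the two departing hydrogens, with the energy beside them. At 28% of the stretch of the path in which the bonds change the electronic energy at B3LYP-D3(BJ)/def2-SVP in the gas phase is 47.9 kcal/mol above the minimum at the reactant end of the path, with H6-H9 at 1.21 Å (bond order 0.26), H6-C6 at 1.43 Å (0.60), C9-H9 at 1.39 Å (0.63).

Next question: where on the stretch is the saddle? The transition state comes at 38% of the stretch of the path in which the bonds change. As for the position of the saddle, the blind forecast that the transition state would be central holds: judged by how far the bond changes have come, the transition state is central.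

And how high is it? The climb to that point comes out as a barrier of 50.9 kcal/mol in electronic energy above the minimum at the reactant end of the path at B3LYP-D3(BJ)/def2-SVP in the gas phase. Beside it stands a barrier of 53.7 kcal/mol in electronic energy above the minimum at the reactant end of the path at ωB97M-V/def2-TZVP//B3LYP-D3(BJ)/def2-SVP in the gas phase. The blind forecast of 44.0 kcal/mol for the barrier in electronic energy above the minimum at the reactant end of the path at B3LYP-D3(BJ)/def2-SVP in the gas phase came out 6.9 kcal/mol too low.

Now the bonds against each other. Where does each one reach the middle of its change? H6-C6 reaches half of its change at 37% of the stretch of the path in which the bonds change, and C9-H9 reaches half of its change at 38% of that stretch. H6-H9 reaches half of its change at 42% of that stretch. At the transition state, H6-C6 and C9-H9 are about equally far along. Along the path H6-C6 and C9-H9 change together. On the sequence of the changes, the blind forecast that the two bonds would change together along the path is left without a verdict here.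

Then the product end of the stretch, with the same three bonds to read again. At 98% of the stretch of the path in which the bonds change the electronic energy at B3LYP-D3(BJ)/def2-SVP in the gas phase is 23.7 kcal/mol above the minimum at the reactant end of the path, with H6-H9 at 0.77 Å (bond order 0.93), H6-C6 at 2.13 Å (0.04), C9-H9 at 2.10 Å (0.05). The shape of the whole run: the blind forecast that the path would run in one stage holds: along the path the bonds change in one stage.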